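Let us look at what sits where in `COC(=O)[N:3]=[N+:7]=[N-:1].CC[CH:9]=[C:8](C)C>>CC[C@@H:9]1[N:1]=[N:7][N:3](C(=O)OC)[C:8]1(C)C`. N3 carries the ester group, N1 is the bare end of the nitrogen chain, and N7 stands between them. On the alkene, C8 carries two methyl groups, while C9 carries an ethyl group and one hydrogen. N3-C8 forms and N1-C9 forms, and a five-membered ring closes.

The step drawn here, read from left to right, is a 1,3-dipolar cycloaddition of an azide to an alkene.

What should we anticipate from the drawing alone? From the structures one would expect the ester group to lower the empty orbital of the azide, and the alkyl groups should raise the filled orbital of the alkene. The forecaster reasoned, mistakenly, that this donation should be strongest if N3 bonded to the less substituted carbon C9 (the empty orbital of the azide is in fact larger on N1 than on N3). Our path joins N3 to C8 instead. From that mistaken premise, the forecaster reasoned that this orientation would give up part of that stabilisation. It expected a further cost from the ester-bearing nitrogen facing the carbon with two methyl groups. It expected a barrier above that of the same kind of azide adding to a simple alkene. For the overall energy, the forecaster reasoned that turning two pi bonds into two sigma bonds should release energy. It expected the new ring and the lost conjugation of the ester group to pay back part of that, though it was probably mistaken to count that conjugation as lost, since the ester is still conjugated with the lone pair of N3 in the product.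

Now we need an energy: what follows is electronic energy at ωB97M-V/def2-TZVP on geometries from B3LYP-D3(BJ)/def2-SVP in the gas phase, with each barrier counted from the separated molecules, wherever nothing else is named. The calculation finds a 19.5 kcal/mol barrier in electronic energy above the separated molecules at ωB97M-V/def2-TZVP//B3LYP-D3(BJ)/def2-SVP in the gas phase. The blind forecast of 24.0 kcal/mol for the barrier in electronic energy above the separated molecules at ωB97M-V/def2-TZVP//B3LYP-D3(BJ)/def2-SVP in the gas phase proved 4.5 kcal/mol too high.

What do other levels make of the same structures? On the geometries optimised at B3LYP-D3(BJ)/def2-SVP, the saddle point's and those of the minima on both sides, the barrier in electronic energy above the separated molecules in the gas phase comes to 11.8 kcal/mol at B3LYP-D3(BJ)/def2-SVP, 22.1 kcal/mol at M06-2X/def2-TZVP, 18.1 kcal/mol at ωB97X-D/6-311+G(d,p) and 19.5 kcal/mol at ωB97M-V/def2-TZVP. Now we take the geometry's own level as our yardstick. With B3LYP-D3(BJ)/def2-SVP as the reference, M06-2X/def2-TZVP//B3LYP-D3(BJ)/def2-SVP gives a barrier, counted from the separated molecules, that is 10.3 kcal/mol higher, in electronic energy in the gas phase. Beside it, with B3LYP-D3(BJ)/def2-SVP as the reference, ωB97X-D/6-311+G(d,p)//B3LYP-D3(BJ)/def2-SVP gives a barrier, counted from the separated molecules, that is 6.3 kcal/mol higher, in electronic energy in the gas phase.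

Where does the step lead? The path ends with a reaction energy that comes to -29.4 kcal/mol in electronic energy between the minima at the two ends of the path at ωB97M-V/def2-TZVP//B3LYP-D3(BJ)/def2-SVP in the gas phase. We also have a reaction energy that comes to -23.5 kcal/mol in electronic energy between the minima at the two ends of the path at B3LYP-D3(BJ)/def2-SVP in the gas phase. Next we write down a reaction energy that comes to -34.2 kcal/mol in electronic energy between the separate, relaxed molecules of the two sides at ωB97M-V/def2-TZVP//B3LYP-D3(BJ)/def2-SVP in the gas phase. The blind forecast of -27.0 kcal/mol for the reaction energy in electronic energy between the separate, relaxed molecules of the two sides at ωB97M-V/def2-TZVP//B3LYP-D3(BJ)/def2-SVP in the gas phase proved 7.2 kcal/mol too high.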